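A: Every bond stays in place across this step, and the start and the end are drawn alike, with the same atoms joined in the same order.
B: Then only the shape of each molecule can change.
A: The step, each time, is the passage of two linked aromatic rings through one plane.
B: Where do the numbers come from?
A: Both energies and geometries are those of OrbMol v2, which is a neural network potential.
B: Show me the first case.
A: Here is molecule A, `c12[c:2]([c:6]([cH:7]cn2)-[c:1]2[cH:3]ccc[c:4]2F)c(n(c(n1C)=O)Cc1ccccc1)=[O:8]`. The bond C6-C1 joins a fluorophenyl ring to the pyridine half of a fused pyridine and pyrimidine system, whose pyrimidine half carries a methyl group, a benzyl group and a pair of carbonyl groups. Next to the axis of molecule A, C2 belongs to a fused ring, C7 bears a hydrogen, C4 bears a fluorine and C3 bears a hydrogen. Going through the plane brings C2 of molecule A past C3 and C7 past C4. The carbonyl oxygen O8 sits on the carbon bonded to C2. Where C2 of molecule A passes C3, O8···H3 closes to 1.95 Å at the transition state. The twist about C6-C1 of molecule A moves from about 60° through 13° at the saddle to about 70°.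
B: Now the second case, please.
A: Next comes molecule B, `[cH:13]1[c:11](-[c:15]2[c:14](F)nc(N)c[cH:12]2)[c:9]2c([nH]1)cc(-c1ccc(N3CCC(N)CC3)cc1)c[cH:10]2`, where C11-C15 joins the pyrrole ring of an indole to a pyridine ring bearing an amino group and a fluorine. The benzene ring of the indole carries, far from the axis, a phenyl ring with an aminopiperidine on it. Of the four atoms beside the axis of molecule B, C13 bears a hydrogen, C9 belongs to a fused ring, C12 bears a hydrogen and C14 bears a fluorine. In the flat form of molecule B C9 lines up with C12, and C13 with C14. Where C9 of molecule B passes C12, the nearest approach is H10···H12 at 1.84 Å. In the form it leaves the twist about C11-C15 of molecule B is about 35°, at the transition state 0°, in the form it reaches about 35°.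
B: What was the method trained on?
A: The potential mimics ωB97M-V/def2-TZVPD.
B: Go on to the last case.
A: Last comes molecule C, `C([C@@H]1[C@H]([C@@H](O)[C@@H](O1)n1c2ncnc([c:24]2[c:17](-[c:20]2[c:22](F)ccc[cH:23]2)[cH:21]1)[CH3:18])O)O`, where C17-C20 joins the pyrrole ring of a fused pyrrole and pyrimidine system to a fluorophenyl ring. A sugar ring sits on the pyrrole nitrogen, and a methyl group holding H18 sits on the carbon bonded to C24. Next to the axis of molecule C, C21 bears a hydrogen, C24 belongs to a fused ring, C23 bears a hydrogen and C22 bears a fluorine. At the saddle point C24 of molecule C faces C23 and C21 faces C22. Where C24 of molecule C passes C23, the nearest approach is H18···H23 at 1.93 Å. At the transition state the twist about C17-C20 of molecule C comes to 0°; it is about 50° in the form it leaves and about 50° in the form it reaches.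
B: How many saddle points did you look for?
A: One way over the top was found per molecule, and others may exist.
B: How do the barriers rank?
A: Counting starts at the first minimum, in gas-phase electronic energy. The calculation shows a barrier of 2.0 kcal/mol for molecule B and a climb of 7.5 kcal/mol to the saddle point for molecule C. It then returns a 16.1 kcal/mol barrier for molecule A.
A: Each barrier comes from one starting conformer only.
B: And how do the ends compare with the starts?
A: The end of molecule B lies at 0.1 kcal/mol against the start, which counts as level. End minus start of molecule C comes to 0.1 kcal/mol, and the two count as level. Counted from the start, the final form of molecule A is 1.0 kcal/mol higher.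
B: Remember the benzyl group, the sugar ring and the aminopiperidine.
A: The molecules differ in more than the groups next to the axis.
B: Then state the order.
A: Ranked by rising barrier: molecule B, molecule C, molecule A.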